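How high is the barrier in `Cl[C:7]1=[CH:5][CH:8]=[CH:3]C1.c1coc([CH:2]=[O:6])n1>>Cl[C@@:7]12C[C@@H:3]([CH:8]=[CH:5]1)[O:6][C@H:2]2c1ncco1`, and what does its transition state look like?

The forecaster reasoned that the chlorinated five-membered ring would serve as the diene and that the aldehyde carbon-oxygen double bond would serve as the two-atom partner. The step drawn here, read from left to right, is a hetero-Diels-Alder reaction of a diene with a heterodienophile. Partner A is `Cl[C:7]1=[CH:5][CH:8]=[CH:3]C1`, which bears C3, C5, C7 and C8, and partner B is `[O:6]=[CH:2]c1ncco1`, which bears C2 and O6.

Let us read the drawing slowly. In partner A, C7 carries the chlorine and is double-bonded to C5, C8 is double-bonded to C3, and a methylene group links C3 to C7 to complete the five-membered ring. In partner B, C2 is the aldehyde carbon on the oxazole ring, and it is double-bonded to O6. Two new bonds must form, C7-C2 and C3-O6. C2-O6 drops to a single bond, C7-C5 and C8-C3 drop to single bonds, and C5-C8 rises to a double bond. The path is the endo one, and the reacting atoms form a ring of six atoms.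

Now follow the forecast on the height of the climb. The forecaster judged that a carbonyl group would be a reluctant partner. It reasoned that the carbon-oxygen pi bond would be strong and that the oxygen end would be a poor match for a carbon-centred diene orbital. The forecaster thought that the oxazole ring would help somewhat by drawing electron density from the carbonyl carbon, and it thought that the ring-held diene would help as well. Even so it expected a barrier above that of an ordinary carbon-carbon case.

On the lengths, the forecaster reasoned that C7 would resist its new bond, since C7 bears the chlorine and would become quaternary. It expected C7-C2 to stay the longer contact at the transition state, and it expected C3-O6 to tighten between a bare carbon-hydrogen end and a small oxygen. The forecaster concluded that the transition state would be central. It reasoned that the barrier would be offset by the energy released in forming the ring.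

Now we can turn to the calculation. Here the level is ωB97M-V/def2-TZVP//B3LYP-D3(BJ)/def2-SVP in the gas phase, energies are told in electronic energy with zero-point energy and a barrier is measured from the separated molecules, save where something else is named. The climb can be split into what the two molecules pay and what they get back: the 25.1 kcal/mol of electronic energy to distort partner A, the 12.9 kcal/mol of electronic energy to distort partner B and the electronic interaction energy of -23.4 kcal/mol between them add up to the barrier of 14.6 kcal/mol in electronic energy above the separated molecules at B3LYP-D3(BJ)/def2-SVP in the gas phase. The figure to carry forward is a barrier of 19.1 kcal/mol at ωB97M-V/def2-TZVP//B3LYP-D3(BJ)/def2-SVP in the gas phase, in electronic energy with zero-point energy, above the separated molecules. The blind forecast of 25.0 kcal/mol for the barrier in electronic energy with zero-point energy above the separated molecules at ωB97M-V/def2-TZVP//B3LYP-D3(BJ)/def2-SVP in the gas phase lies 5.9 kcal/mol over the calculated value. For the step as a whole, the calculation arrives at a reaction energy of -8.2 kcal/mol at ωB97M-V/def2-TZVP//B3LYP-D3(BJ)/def2-SVP in the gas phase, in electronic energy with zero-point energy, between the separate, relaxed molecules of the two sides.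

Next come the electrons and the bonds, and one convention is needed for them: the charges are IAO charges and the bond orders are of Wiberg's kind, in the IAO basis, at B3LYP-D3(BJ)/def2-SVP. On the frontier orbitals, the gap from the HOMO of partner B to the LUMO of partner A at B3LYP-D3(BJ)/def2-SVP, 6.7 eV, is larger than the gap from the HOMO of partner A to the LUMO of partner B at B3LYP-D3(BJ)/def2-SVP, 3.7 eV. At the saddle point, partner A has given up 0.26 e of charge at the transition state, and partner B has taken up 0.26 e of charge at the transition state.

Now look at the new bonds one at a time. The optimised saddle point has a C7-C2 distance of 2.05 Å at the transition state. The forecast of 2.25 Å for C7-C2 is 0.20 Å longer than the calculated value. The second forming bond stands at a C3-O6 distance of 1.93 Å. The forecast of 2.05 Å for C3-O6 is 0.12 Å longer than the calculated value and counts as a hit. For comparison, the product end of the path has a C7-C2 distance of 1.58 Å at the product end of the path and a C3-O6 distance of 1.46 Å.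

How far along are these bonds? The saddle point carries C7-C2 with a bond order of 0.45 at the transition state and C3-O6 with a bond order of 0.43. Among the bonds of the old framework, the computed structure has C2-O6 with a bond order of 1.36, C7-C5 with a bond order of 1.29 and C8-C3 with a bond order of 1.33, beside C5-C8 with a bond order of 1.50. C7-C2 has made 49% of its change in bond order, and C3-O6 has made 47% of its change in bond order. On average the two forming bonds stand at 48% of their change in bond order. The blind forecast that the transition state would be central holds: the saddle point is central.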